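`CC(=O)N(C)[C:6]1=[CH:2][C@H:3]2O[C@@H:5]1[CH:9]=[CH:1]2`

C3-C1 and C5-C9 are the two bonds that break, and C3-C2, C6-C5, C9-C1 and C2-C6 are the bonds that change order, all in the reaction as drawn: `CC(=O)N(C)[C:6]1=[CH:2][C@H:3]2O[C@@H:5]1[CH:9]=[CH:1]2>>CC(=O)N(C)[c:6]1[cH:2][cH:3]o[cH:5]1.[CH:1]#[CH:9]`. As drawn, from left to right, this step is a retro-Diels-Alder loss of an alkyne from a 7-oxanorbornadiene to a furan. The reactant, `CC(=O)N(C)[C:6]1=[CH:2][C@@H:3]2[CH:1]=[CH:9][C@H:5]1O2`, is a bicycle of six ring carbons and one bridging oxygen. C3 and C5 are its bridgeheads: each bears one hydrogen and the bridging oxygen. Two carbon bridges link them. One is C2-C6, drawn as a double bond, which joins C3 through C2 and C5 through C6. The other is C9-C1, also drawn as a double bond, which joins C5 through C9 and C3 through C1. Three rings can be read in this skeleton: two five-membered rings through the oxygen and a six-membered ring of carbon atoms. C2, C9 and C1 each bear one hydrogen. C6 bears the nitrogen of a tertiary amide, and that nitrogen also bears a methyl group and an acetyl group. C3-C1 breaks and C5-C9 breaks, which sets free the two-carbon bridge as acetylene, `[CH:1]#[CH:9]`, with one hydrogen on each of C1 and C9. C9-C1 rises to a triple bond. C2-C6 drops to a single bond, C3-C2 rises to a double bond and C6-C5 rises to a double bond. The other product, `CC(=O)N(C)[c:6]1[cH:2][cH:3]o[cH:5]1`, has as its five-membered ring the oxygen with C3, C2, C6 and C5, and the amide nitrogen stands on C6. B3LYP-D3(BJ)/def2-SVP, gas phase, for energies, geometries and harmonic frequencies alike; in this class one molecule passes through the saddle point, and both barriers count from the reactant at its lowest located minimum. Zero-point energy is what a molecule's vibrations keep at absolute zero; a barrier takes in its change from starting point to saddle point. A correction of -3.4 kcal/mol leads from 38.6 kcal/mol in electronic energy to 35.2 kcal/mol with zero-point energy. 196 reactions of the class are counted: their median correction is -2.9 kcal/mol, and four of five run from -3.4 kcal/mol to -2.3 kcal/mol. Taking 2.9 kcal/mol off the electronic barrier of each of these reactions gave the one with zero-point energy to within 0.6 kcal/mol in at least four cases in five: the margin to keep. What the median correction gives here, 35.7 kcal/mol, misses the computed 35.2 kcal/mol by 0.5 kcal/mol: inside the margin.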